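`CC(=O)OC[S@:6](=O)[O:4][C:3](C)(C)[C:5]#[CH:7]`

I begin with the ring of five reacting atoms: S6, O4, C3, C5 and C7. I write out the step for the acetoxymethyl member: `CC(=O)OC[S@:6](=O)[O:4][C:3](C)(C)[C:5]#[CH:7]>>CC(=O)OC[S:6](=O)([CH:7]=[C:5]=[C:3](C)C)=[O:4]`. In the reactant O4 bridges S6 and C3. C3 carries two methyl groups, and C7 is the alkyne end with its hydrogen. C7-S6 forms. C3-O4 breaks. O4-S6 rises to a double bond. C5-C3 rises to a double bond. The product has C7, C5 and C3 in a chain of two double bonds, and S6 carries two oxygens. That settles the drawn bonds.

Now the pair. The acetoxymethyl reactant is `[CH:7]#[C:5][C:3](C)(C)[O:4][S@@:6](=O)COC(C)=O`. The cyclobutyl reactant is `[CH:7]#[C:5][C:3](C)(C)[O:4][S@:6](=O)C1CCC1`. The one change is the group on S6. In one member a methylene joins S6 to the oxygen of an ester group. In the other, S6 is bonded to one carbon of a four-membered carbon ring. S6 gains a bond in this step. I place the change directly on a reacting atom, then.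

What does this change do to the barrier? What happens at the new bond on S6? What happens at the bond that breaks, out at C3? I keep these questions open and take them in turn.

I need energies now. Unless something else is named, an energy here is an electronic energy at ωB97M-V/def2-TZVP on geometries from B3LYP-D3(BJ)/def2-SVP in the gas phase and a barrier is counted from the reactant at its lowest located minimum. I start with the barrier itself. From the cyclobutyl member to the acetoxymethyl member the barrier in electronic energy above the reactant at its lowest located minimum at ωB97M-V/def2-TZVP//B3LYP-D3(BJ)/def2-SVP in the gas phase goes down by 1.6 kcal/mol, from 31.0 kcal/mol to 29.4 kcal/mol.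

Next I look inside each transition state. The charges are IAO charges and the bond orders are of Wiberg's kind, in the IAO basis, at B3LYP-D3(BJ)/def2-SVP. The new bond at S6 is the one to ask about, and then the bond at C3. How far has each come in the cyclobutyl member? C3-O4 is further along than C7-S6 at the transition state of the cyclobutyl member. I ask the same of the acetoxymethyl member. At the transition state of the acetoxymethyl member, C3-O4 is further along than C7-S6. I set the two side by side. The two members are about the same in the share of its change in bond order that C7-S6 has made, the share of its change in bond order that C3-O4 has made, the charge on C3, the charge on O4 and the charge on S6, all at the transition state. Where on the path does this point stand? The transition state is central in both members.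

One reacting atom is still open: C7, the carbon that bonds to S6. The charge on C7 at the transition state of the cyclobutyl member, -0.23 e, is more negative than that at the transition state of the acetoxymethyl member, -0.20 e.

Where does the step end? The reaction energy in electronic energy between the reactant and the product, each at its lowest located minimum at ωB97M-V/def2-TZVP//B3LYP-D3(BJ)/def2-SVP in the gas phase for the cyclobutyl member, -13.4 kcal/mol, and that for the acetoxymethyl member, -13.3 kcal/mol, are about the same.

Last, I return to the barriers at the level of the geometries. The calculation gives a barrier of 30.2 kcal/mol in electronic energy above the reactant at its lowest located minimum at B3LYP-D3(BJ)/def2-SVP in the gas phase for the cyclobutyl member. Beside it stands a barrier of 29.2 kcal/mol in electronic energy above the reactant at its lowest located minimum at B3LYP-D3(BJ)/def2-SVP in the gas phase for the acetoxymethyl member.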